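`C[C:7](=[O:2])[C:9](CC#N)=[C:1]=[O:4].CS(=O)(=O)/[N:6]=[CH:10]/C`

Let us start with what is drawn on the board. C7 carries a methyl group and the carbonyl oxygen O2. Its neighbour C9 carries a cyanomethyl group and the ketene carbon C1, which bears O4. In the other molecule, N6 carries a methylsulfonyl group, and C10 carries a methyl group and a hydrogen.

The reaction as drawn is `C[C:7](=[O:2])[C:9](CC#N)=[C:1]=[O:4].CS(=O)(=O)/[N:6]=[CH:10]/C>>CS(=O)(=O)[N:6]1[C:1](=[O:4])[C:9](CC#N)=[C:7](C)[O:2][C@@H:10]1C`.

The step drawn here, read from left to right, is a [4+2] cycloaddition of an alpha-oxoketene with an imine to a 2,3-dihydro-1,3-oxazin-4-one.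

Two bonds form, O2-C10 and C1-N6. C7-C9 rises to a double bond, and O2-C7, C9-C1 and C10-N6 each drop to a single bond. The product as drawn holds a six-membered ring.

How high should the climb be? The forecaster reasoned that C1 would be strongly electrophilic. It expected the lone pair on N6 to attack C1 readily. It expected the cyanomethyl group on C9 to keep C1 electrophilic. The forecaster thought the sulfonyl group would make C10 a good electrophile, so the second bond should close at little extra cost.

And where should the step end? The forecaster reasoned that two new bonds would replace a ketene double bond and the imine double bond. It expected the amide and the enol ether of the product to make the step strongly downhill.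

To keep one convention on the board, energies are given in electronic energy at ωB97M-V/def2-TZVP//B3LYP-D3(BJ)/def2-SVP in the gas phase, unless something else is named, and a barrier is counted from the separated molecules. The saddle point stands at a barrier of 5.1 kcal/mol in electronic energy above the separated molecules at ωB97M-V/def2-TZVP//B3LYP-D3(BJ)/def2-SVP in the gas phase. The blind forecast of 11.0 kcal/mol for the barrier in electronic energy above the separated molecules at ωB97M-V/def2-TZVP//B3LYP-D3(BJ)/def2-SVP in the gas phase was 5.9 kcal/mol too high.

Now we go through the kinds of energy. Zero-point energy is the vibrational energy that a molecule keeps even at the bottom of its well. With that term in, we write a barrier of 6.4 kcal/mol in electronic energy with zero-point energy above the separated molecules at ωB97M-V/def2-TZVP//B3LYP-D3(BJ)/def2-SVP in the gas phase. For enthalpy we note a barrier of 5.9 kcal/mol in enthalpy above the separated molecules at ωB97M-V/def2-TZVP//B3LYP-D3(BJ)/def2-SVP in the gas phase. The step to free energy brings a barrier of 20.5 kcal/mol in free energy (harmonic, 1 atm) above the separated molecules at ωB97M-V/def2-TZVP//B3LYP-D3(BJ)/def2-SVP in the gas phase. Treating the low modes differently, we arrive at a barrier of 21.2 kcal/mol in free energy (low modes after Grimme, 1 atm) above the separated molecules at ωB97M-V/def2-TZVP//B3LYP-D3(BJ)/def2-SVP in the gas phase. Next comes the standard state, where we find a barrier of 18.7 kcal/mol in free energy (harmonic, 1 M) above the separated molecules at ωB97M-V/def2-TZVP//B3LYP-D3(BJ)/def2-SVP in the gas phase. The Grimme treatment in that state gives a barrier of 19.3 kcal/mol in free energy (low modes after Grimme, 1 M) above the separated molecules at ωB97M-V/def2-TZVP//B3LYP-D3(BJ)/def2-SVP in the gas phase.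

So far we count from the separated molecules. The reactant end of the path is a complex of the two partners, and that minimum is a starting point of its own. From there we arrive at a barrier of 17.4 kcal/mol in electronic energy above the complex of the two partners at ωB97M-V/def2-TZVP//B3LYP-D3(BJ)/def2-SVP in the gas phase. The free-energy counterpart is a barrier of 18.4 kcal/mol in free energy (harmonic, 1 M) above the complex of the two partners at ωB97M-V/def2-TZVP//B3LYP-D3(BJ)/def2-SVP in the gas phase.

Now to where the step leads. The path ends with a reaction energy in electronic energy between the minima at the two ends of the path at ωB97M-V/def2-TZVP//B3LYP-D3(BJ)/def2-SVP in the gas phase that comes to -24.8 kcal/mol. The geometry method gives a reaction energy in electronic energy between the minima at the two ends of the path at B3LYP-D3(BJ)/def2-SVP in the gas phase that comes to -25.5 kcal/mol. We also write a reaction energy in electronic energy between the separate, relaxed molecules of the two sides at ωB97M-V/def2-TZVP//B3LYP-D3(BJ)/def2-SVP in the gas phase that comes to -37.1 kcal/mol. The blind forecast of -40.0 kcal/mol for the reaction energy in electronic energy between the separate, relaxed molecules of the two sides at ωB97M-V/def2-TZVP//B3LYP-D3(BJ)/def2-SVP in the gas phase was 2.9 kcal/mol too low.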